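Look at what sits on the reacting atoms in `Oc1ccc(-[c:6]2nc[cH:9][n:3][n:7]2)cc1.CS[C:5]#[CH:2]>>CS[c:5]1[cH:9]cn[c:6](-c2ccc(O)cc2)[cH:2]1.[N:3]#[N:7]`. Partner A is `Oc1ccc(-[c:6]2nc[cH:9][n:3][n:7]2)cc1`, which bears N3, C6, N7 and C9, and partner B is `[CH:2]#[C:5]SC`, which bears C2 and C5. In partner A, C6 carries the hydroxyphenyl ring and is bonded to N7, while C9 carries a hydrogen and is bonded to N3. N3 and N7 are neighbours in the six-membered ring. In partner B, C5 carries the methylthio group and C2 carries a hydrogen. As drawn, from left to right, this step is a Diels-Alder reaction of a triazine or pyridazine with an alkyne in which dinitrogen leaves in the same kinetic step. From the saddle point the path followed at this level leads down to the aromatic ring and dinitrogen and passes the bicyclic adduct's geometry without stopping at a minimum.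

Reading the drawing as a chemist planning the reaction, two new bonds have to form, C6-C2 and C9-C5. Two ring bonds have to break, C6-N7 and N3-C9, and N3 and N7 leave as dinitrogen. C2 ends up in the new pyridine ring between the carbon with the aryl group and the carbon with the sulfur group. That leaves some plain questions. How close are the two alkyne carbons to the ring at the saddle point? Has either new bond come further than the other? Do the ring bonds start to give way while the new ones form?

The two ring bonds that have to break start out as C6-N7 measuring 1.35 Å at the reactant end of the path and N3-C9 measuring 1.33 Å. The saddle point shows lengths of 2.19 Å for C6-C2 and 2.10 Å for C9-C5 and 1.40 Å for C6-N7 and 1.39 Å for N3-C9 at the transition state. How far has each bond come? Here charges are IAO charges and bond orders are Wiberg bond orders in the IAO basis, at B3LYP-D3(BJ)/def2-SVP. C6-C2 has made 24% of its change in bond order at the transition state, and C9-C5 has made 28% of its change in bond order. C6-N7 has made 15% of its change in bond order, and N3-C9 has made 17% of its change in bond order. C9-C5 and C6-C2 are about equally far along at the transition state, and N3-C9 and C6-N7 are about equally far along at the transition state. As for the sequence, along the path C6-N7 lags behind C9-C5, and along the path N3-C9 lags behind C6-C2.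

Where between reactant and product does this point lie? The four forming and breaking bonds have made 21% of their change in bond order on average at the transition state, and the transition state is early. The path runs in two stages through a single transition state, with no minimum between them. Which atoms are moving at the top of the path? The saddle point has a single imaginary frequency of 507i cm-1. Of the stretching of the four forming and breaking bonds in the imaginary mode, C9-C5 makes up 56%, and of the stretching of the four forming and breaking bonds in the imaginary mode, C6-C2 makes up 41%.

Now the cost of getting there. Please note that, unless the sentence names something else, read every energy as electronic energy at ωB97M-V/def2-TZVP on geometries from B3LYP-D3(BJ)/def2-SVP in the gas phase and every barrier as measured from the complex of the two partners. How high is the barrier? The calculation gives a 26.7 kcal/mol barrier in electronic energy above the complex of the two partners at ωB97M-V/def2-TZVP//B3LYP-D3(BJ)/def2-SVP in the gas phase. What does it take to bend each partner into shape? The 21.4 kcal/mol of electronic energy to distort partner A, the 13.2 kcal/mol of electronic energy to distort partner B and the electronic interaction energy of -14.8 kcal/mol between them add up to the barrier of 19.8 kcal/mol in electronic energy above the separated molecules at B3LYP-D3(BJ)/def2-SVP in the gas phase. Where does the step end? The step ends with a -98.0 kcal/mol reaction energy in electronic energy between the minima at the two ends of the path at ωB97M-V/def2-TZVP//B3LYP-D3(BJ)/def2-SVP in the gas phase.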